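For the step `C/[C:7]([C:5](Cl)=[CH2:9])=[CH:8]/[CH3:2]>>C/[C:7](=[C:5](\Cl)[CH3:9])[CH:8]=[CH2:2]`, how high is the barrier at each level applied to one set of optimised structures, and how far do the numbers differ from level to level?

H2-C9 forms. H2-C2 breaks. In the reactant H2 sits on the methyl carbon C2, which is attached to C8. In the product it sits on C9, which was a methylene end in the reactant and is now a methyl carbon. The chain that links the two carbons runs C2, C8, C7, C5, C9. The chlorine stays on C5 and the other methyl group stays on C7 in both drawings. The reactant is drawn with double bonds at C8-C7 and C5-C9, and the product with double bonds at C2-C8 and C7-C5. Reading across, C2-C8 rises to a double bond, C7-C5 rises to a double bond, C8-C7 drops to a single bond and C5-C9 drops to a single bond. C2 becomes the new methylene end.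

The step drawn here, read from left to right, is a [1,5]-sigmatropic hydrogen shift.

The saddle point of this step and the minima on both sides were optimised at B3LYP-D3(BJ)/def2-SVP in the gas phase, and every other level is a single point on those geometries. Three questions are open. How high is the barrier at the geometry's own level? What do the other levels give for it? How far does each of them stand from the geometry's own level?

What follows is electronic energy at B3LYP-D3(BJ)/def2-SVP in the gas phase, with each barrier counted from the reactant at its lowest located minimum, wherever nothing else is named.

The step from the reactant to the saddle point faces a barrier of 33.4 kcal/mol at B3LYP-D3(BJ)/def2-SVP in the gas phase, in electronic energy, above the reactant at its lowest located minimum. On these geometries the calculation next arrives at a barrier of 34.0 kcal/mol at B3LYP/def2-SVP//B3LYP-D3(BJ)/def2-SVP in the gas phase, in electronic energy, above the reactant at its lowest located minimum. The first of the two remaining levels assigns the step a barrier of 37.5 kcal/mol at ωB97X-D/6-311+G(d,p)//B3LYP-D3(BJ)/def2-SVP in the gas phase, in electronic energy, above the reactant at its lowest located minimum. The other one assigns it a barrier of 37.5 kcal/mol at ωB97X-D/def2-TZVP//B3LYP-D3(BJ)/def2-SVP in the gas phase, in electronic energy, above the reactant at its lowest located minimum.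

How do the two minima stand to each other? The geometry's own level comes out with a -3.2 kcal/mol reaction energy at B3LYP-D3(BJ)/def2-SVP in the gas phase, in electronic energy, between the reactant and the product, each at its lowest located minimum. Beside it stands a -3.3 kcal/mol reaction energy at B3LYP/def2-SVP//B3LYP-D3(BJ)/def2-SVP in the gas phase, in electronic energy, between the reactant and the product, each at its lowest located minimum. Next comes a -1.6 kcal/mol reaction energy at ωB97X-D/6-311+G(d,p)//B3LYP-D3(BJ)/def2-SVP in the gas phase, in electronic energy, between the reactant and the product, each at its lowest located minimum. The list closes with a -1.9 kcal/mol reaction energy at ωB97X-D/def2-TZVP//B3LYP-D3(BJ)/def2-SVP in the gas phase, in electronic energy, between the reactant and the product, each at its lowest located minimum.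

What separates the barriers, level by level, from the value at the geometry's own level? The dispersion term comes up for inspection at the start. At B3LYP-D3(BJ)/def2-SVP, in electronic energy, the D3(BJ) dispersion term moves the barrier, counted from the reactant at its lowest located minimum, by 0.6 kcal/mol: the two values count as about the same. For the first of the other two levels, going from B3LYP-D3(BJ)/def2-SVP to ωB97X-D/6-311+G(d,p)//B3LYP-D3(BJ)/def2-SVP, in electronic energy in the gas phase, raises the barrier, counted from the reactant at its lowest located minimum, by 4.1 kcal/mol. For the remaining one, going from B3LYP-D3(BJ)/def2-SVP to ωB97X-D/def2-TZVP//B3LYP-D3(BJ)/def2-SVP, in electronic energy in the gas phase, raises the barrier, counted from the reactant at its lowest located minimum, by 4.1 kcal/mol.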